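I start with the drawn structures. The dipole is `Cl[C:9]#[N+:2][N-:8]c1ccccc1`. C9 carries a chlorine atom, N2 sits in the middle, and N8 carries the phenyl ring. The alkene is `CO[CH:3]=[CH2:5]`. C3 carries the methoxy group, and C5 is a bare methylene end. The product is `CO[C@@H:3]1[N:8](c2ccccc2)[N:2]=[C:9](Cl)[CH2:5]1`, a ring of five atoms as drawn. C9-C5 forms. N8-C3 forms. C5-C3 drops to a single bond, and C9-N2 drops from a triple to a double bond.

What would one expect from this alone? The forecaster reasoned that the methoxy group makes the alkene a good donor and pushes its reactive density onto C5. It reasoned that C5 would then seek C9, which the chlorine should sharpen as an acceptor. N8 was expected to close onto C3, where the neighbouring oxygen should steady any positive character. The forecaster concluded that this pairing of partners should ease the climb. For the reaction energy, the forecaster argued that an energy-rich dipole trades two pi bonds for two sigma bonds, so that the release should be large.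

Now I need an energy, and a convention: unless something else is named, an energy here is an electronic energy at ωB97M-V/def2-TZVP on geometries from B3LYP-D3(BJ)/def2-SVP in the gas phase, and a barrier is counted from the separated molecules. On the height of the saddle point, the blind forecast of 9.0 kcal/mol for the barrier in electronic energy above the separated molecules at ωB97M-V/def2-TZVP//B3LYP-D3(BJ)/def2-SVP in the gas phase was 5.2 kcal/mol too high. The blind forecast of -51.0 kcal/mol for the reaction energy in electronic energy between the separate, relaxed molecules of the two sides at ωB97M-V/def2-TZVP//B3LYP-D3(BJ)/def2-SVP in the gas phase was 26.5 kcal/mol too high.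

I commit to the bare electronic value as the starting point and change the kind of energy. With zero-point energy, going from electronic energy to electronic energy with zero-point energy at B3LYP-D3(BJ)/def2-SVP in the gas phase moves the barrier, counted from the separated molecules, by 0.6 kcal/mol, which counts as about the same. Next, going from electronic energy to enthalpy at B3LYP-D3(BJ)/def2-SVP in the gas phase moves the barrier, counted from the separated molecules, by 0.4 kcal/mol, which counts as about the same. Then the free energy: going from electronic energy to free energy (harmonic, 1 atm) at B3LYP-D3(BJ)/def2-SVP in the gas phase raises the barrier, counted from the separated molecules, by 12.5 kcal/mol. The treatment after Grimme gives each vibration an entropy between that of a harmonic oscillator and that of a free rotor, closer to the rotor the softer the vibration, while zero-point energy and enthalpy stay harmonic. With it the calculation has a 17.4 kcal/mol barrier in free energy (low modes after Grimme, 1 atm) above the separated molecules at ωB97M-V/def2-TZVP//B3LYP-D3(BJ)/def2-SVP in the gas phase. Changing the standard state as well leaves a 15.5 kcal/mol barrier in free energy (low modes after Grimme, 1 M) above the separated molecules at ωB97M-V/def2-TZVP//B3LYP-D3(BJ)/def2-SVP in the gas phase.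

Now the level, same geometries: with the saddle point and the minima on both sides kept as optimised at B3LYP-D3(BJ)/def2-SVP, the barrier in electronic energy above the separated molecules in the gas phase comes to -1.3 kcal/mol at B3LYP-D3(BJ)/def2-SVP, 1.4 kcal/mol at B3LYP-D3(BJ)/def2-TZVP, 5.2 kcal/mol at M06-2X/def2-TZVP, 1.2 kcal/mol at PBE0-D3(BJ)/def2-TZVP and 3.8 kcal/mol at ωB97M-V/def2-TZVP. Against the geometry's own level, set against B3LYP-D3(BJ)/def2-SVP, M06-2X/def2-TZVP//B3LYP-D3(BJ)/def2-SVP raises the barrier, counted from the separated molecules, by 6.5 kcal/mol, both in electronic energy in the gas phase.

The medium remains. For acetonitrile, going from the gas phase to a conductor-like polarizable continuum model of acetonitrile at B3LYP-D3(BJ)/def2-SVP, in electronic energy, raises the barrier, counted from the separated molecules, by 1.4 kcal/mol. In the other model of that solvent, going from the gas phase to the SMD (solvation model based on density) continuum model of acetonitrile at B3LYP-D3(BJ)/def2-SVP, in electronic energy, moves the barrier, counted from the separated molecules, by 0.4 kcal/mol, which counts as about the same. For toluene, going from the gas phase to the SMD (solvation model based on density) continuum model of toluene at B3LYP-D3(BJ)/def2-SVP, in electronic energy, moves the barrier, counted from the separated molecules, by 0.1 kcal/mol, which counts as about the same.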